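`C(O)(c1cc(cc(c1)NC(=O)C1CC1)-c1cc[c:4]([CH:5]2[CH2:2][CH2:7][NH:6][CH2:3][CH2:8]2)cc1)=O`

The part that moves is the piperidine ring, C8-C3-N6-C7-C2-C5, with H6 on N6 and a benzene ring attached through C4 to C5.

`C(O)(c1cc(cc(c1)NC(=O)C1CC1)-c1cc[c:4]([CH:5]2[CH2:2][CH2:7][NH:6][CH2:3][CH2:8]2)cc1)=O`

That benzene ring leads on to a second benzene ring, which carries a carboxylic acid and a cyclopropanecarbonyl amide. The motion is a piperidine ring leaving its chair. H6 on N6 is axial and C4 on C5 is equatorial in the starting chair, and the two minima are a chair and a twist-boat. OrbMol v2 (a neural network potential) supplied both energies and geometries.

The forecaster reasoned that the ring atoms had to pass through a half-chair-like geometry, with several adjacent ring bonds forced towards eclipsing, and took that cost in the all-carbon ring as the reference for the barrier. Swapping a ring carbon for nitrogen removed some hydrogen-hydrogen eclipsing, as N6 carries only H6 and a lone pair, and torsion about the shorter carbon-nitrogen bonds was judged softer, so the barrier and the twist-boat energy were both pencilled in a little lower. H6 axial looked slightly less stable than the equatorial alternative in the gas phase, which lifted the start and trimmed both numbers further, while the equatorial lone pair on N6 seemed free to relax without penalty. The aryl group on C5 began equatorial and could stay pseudo-equatorial in the twist-boat, adding at most a little strain near the transition region through contacts with the ring hydrogens on C2 and C8. The distant biaryl, acid and amide groups counted as spectators. The forecaster therefore settled on a barrier just under that of the carbocycle and a twist-boat a moderate way above the start.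

Now for what the calculation actually gave. Gas-phase electronic energy is meant, counted from the first minimum, except where stated. The path demands a climb of 11.3 kcal/mol in electronic energy to the saddle point and a free energy barrier of 10.4 kcal/mol at 298 K (Grimme's treatment of low modes). One starting conformer stands behind the barrier. The forecast of 10.0 kcal/mol for the barrier in electronic energy ended up 1.3 kcal/mol too low.

Next comes the ring geometry along the path, tracked first at N6 and then across all the ring atoms. At the top the total of the bond angles around N6 comes to 349°; it is about 330° in the chair and about 335° in the twist-boat. The ring's puckering amplitude moves from 0.54 Å through 0.59 Å at the top to 0.80 Å. A note on where the energies come from: this is the reference behind the numbers on this page. The potential was trained to match ωB97M-V with def2-TZVPD.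

The end of the path comes last. Counted from the start, the final form is 5.6 kcal/mol higher in electronic energy. The free energy of the step at 298 K comes to 5.4 kcal/mol. The guess for the end minus the start in electronic energy, 5.0 kcal/mol, lay 0.6 kcal/mol too low. The twist-boat then faces a barrier of 5.7 kcal/mol in electronic energy for the way back. One line for the revision notes marks the limits of this path. Other ways out of this chair, and the other chair, were not computed.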